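Notes to self on this pair, structures before anything else. The methylthio member as drawn: `Br[C:1]#[N+:3][O-:6].CS/[CH:4]=[CH:5]/C>>CS[C@@H:4]1[C:1](Br)=[N:3][O:6][C@H:5]1C`. The methyl member has the same first partner and, as its alkene, `C/[CH:4]=[CH:5]/C`. Go through the atoms. C1 carries the bromine and is bound to N3, and N3 is bound to O6. C4 and C5 are the two alkene carbons. C5 carries a methyl group in both members. The group that varies sits on C4: attached through sulfur in the methylthio member, through carbon in the methyl member. C1-C4 forms and O6-C5 forms, C1-N3 drops from a triple to a double bond, and C4-C5 drops to a single bond. C1, N3, O6, C5 and C4 make up the five-membered ring of the product. The change therefore stands directly on an atom that gains a bond, and the other new bond closes on the neighbouring carbon.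

What does the swap do to the barrier? How do the two forming bonds look in each transition state? Does the bond at the changed carbon differ between the members, and does the one next door?

Now the energies: what follows is electronic energy at ωB97M-V/def2-TZVP on geometries from B3LYP-D3(BJ)/def2-SVP in the gas phase, with each barrier counted from the separated molecules, wherever nothing else is named. Going from the methyl member to the methylthio member raises the barrier in electronic energy above the separated molecules at ωB97M-V/def2-TZVP//B3LYP-D3(BJ)/def2-SVP in the gas phase by 1.1 kcal/mol, from 10.9 kcal/mol to 12.0 kcal/mol.

On to the saddle points, starting where the group sits. The bond to look at here is C1-C4, the one that forms on the changed carbon. The optimised structures have C1-C4 at 2.27 Å at the transition state of the methyl member and C1-C4 at 2.24 Å at the transition state of the methylthio member. Then O6-C5, on the neighbouring carbon. In the calculation, O6-C5 at the transition state of the methyl member, 2.46 Å, is longer than that bond at the transition state of the methylthio member, 2.39 Å.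

Lengths are one measure, progress along each bond is another. A note on terms: by bond order is meant the Wiberg bond order in the IAO basis, at B3LYP-D3(BJ)/def2-SVP. How far along the path do the two saddle points sit? Here the transition state is early in both members. And how far has each new bond come? For the pair, the two members are about the same in the share of its change in bond order that C1-C4 has made and the share of its change in bond order that O6-C5 has made, all at the transition state.

Where does the step end? On the product side, the reaction energy in electronic energy between the separate, relaxed molecules of the two sides at ωB97M-V/def2-TZVP//B3LYP-D3(BJ)/def2-SVP in the gas phase for the methyl member, -59.5 kcal/mol, and that for the methylthio member, -58.5 kcal/mol, are about the same.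

A second look at the two barriers: the barrier in electronic energy above the separated molecules at B3LYP-D3(BJ)/def2-SVP in the gas phase for the methyl member, 5.9 kcal/mol, and that for the methylthio member, 6.6 kcal/mol, are about the same.

Which way does the barrier go with the O6-C5 distance at the transition state?

In this pair the lower barrier in electronic energy above the separated molecules at ωB97M-V/def2-TZVP//B3LYP-D3(BJ)/def2-SVP in the gas phase goes with the longer O6-C5 distance at the transition state.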